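`CC(C)/[CH:8]=[S+:6]/[O-:4].Fc1cccc([CH:9]=[CH2:1])c1>>CC(C)[C@H:8]1[S:6][O:4][C@H:9](c2cccc(F)c2)[CH2:1]1`

`CC(C)/[CH:8]=[S+:6]/[O-:4].C1CC1[CH:9]=[CH2:1]>>CC(C)[C@H:8]1[S:6][O:4][C@H:9](C2CC2)[CH2:1]1`

The pair shown is made of two reactions of a single class: from left to right as drawn, a 1,3-dipolar cycloaddition of a sulfine (a thiocarbonyl oxide) to an alkene each time.

Both the 3-fluorophenyl member and the cyclopropyl member start from the same sulfine, in which an isopropyl group stands on C8, C8 is double-bonded to S6, and S6 carries O4. S6 bears a formal positive charge and O4 a formal negative one. The partner on the left-hand side of each reaction is a terminal alkene, with C9 double-bonded to the methylene end C1. The right-hand side of each reaction is a single neutral molecule built on a five-membered ring that runs C8, S6, O4, C9, C1 and back to C8.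

Two bonds are new on the right-hand side: C8-C1 forms between the sulfine carbon and the methylene end, and O4-C9 forms between the sulfine oxygen and the substituted alkene carbon. C8-S6 drops to a single bond, and C1-C9 drops to a single bond. The formal charges on S6 and O4 are gone.

The changed group stands on C9. In the 3-fluorophenyl member it is a benzene ring carrying fluorine on the ring carbon two bonds away from the carbon attached to C9; in the cyclopropyl member it is a three-membered carbon ring. On both sides of each reaction the group sits directly on C9, an atom whose bonds change: an alkene carbon on the left-hand side, a ring carbon bonded to O4 on the right-hand side. The fluorine stands further off.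

At neither level is a structure relaxed again: reactants and products stand as optimised at B3LYP-D3(BJ)/def2-SVP; the reaction energies compared are electronic ones, for the gas phase; right-hand side less left-hand side, taken between the separate, relaxed molecules of the two sides: that is either member's reaction energy; lower means further towards the negative; at 1.0 kcal/mol or less apart, two reaction energies are too close to call. At B3LYP-D3(BJ)/def2-SVP, -43.7 kcal/mol is computed as the reaction energy of the 3-fluorophenyl member, -45.3 kcal/mol as that of the cyclopropyl member; the cyclopropyl member's reaction energy is the lower of the two, by 1.6 kcal/mol. The 3-fluorophenyl member's reaction energy at B3LYP-D3(BJ)/def2-TZVP amounts to -25.4 kcal/mol, the cyclopropyl member's to -27.3 kcal/mol; the two differ by 1.9 kcal/mol, with the cyclopropyl member the lower. The cyclopropyl member's reaction energy less the 3-fluorophenyl member's equals the energy of an exchange on paper, in which the cyclopropyl member's reaction runs forwards and the 3-fluorophenyl member's backwards. Putting B3LYP-D3(BJ)/def2-TZVP in place of B3LYP-D3(BJ)/def2-SVP shifts the 3-fluorophenyl member's reaction energy by +18.3 kcal/mol and the cyclopropyl member's by +18.0 kcal/mol; that takes the difference from -1.6 kcal/mol to -1.9 kcal/mol: a change of 0.3 kcal/mol. For 480 pairs from 376 reactions of the class, a reaction energy shifts by 18.3 kcal/mol in the median, a difference by 0.6 kcal/mol (sizes only); eight in ten differences change by 1.5 kcal/mol at most; for the 374 pairs that can be ranked at B3LYP-D3(BJ)/def2-SVP, the ranking at B3LYP-D3(BJ)/def2-TZVP is the same in 329, reversed in 2 and too close to call in 43; that count includes this pair. If a further pair from the class is to be judged, the difference at B3LYP-D3(BJ)/def2-TZVP can be put equal to the one at B3LYP-D3(BJ)/def2-SVP, a rule that is off by 1.5 kcal/mol or less eight times out of ten; of the 374 ranked pairs the ranking survives in 329; the 0.6 kcal/mol of a difference compares with 18.3 kcal/mol for a reaction energy on its own: at least double; what is measured is the change of level, not the error of either level. For this pair the rule is off by 0.3 kcal/mol, a miss within the 1.5 kcal/mol that covers eight pairs in ten; and the cyclopropyl member keeps the lower reaction energy from B3LYP-D3(BJ)/def2-SVP to B3LYP-D3(BJ)/def2-TZVP.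

How often such an estimate holds was counted on some computed cases of the class; for further cases it may hold less often.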